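Take the ring of atoms in which the bonds change, and look at what supplies them: `C[C:9]#[N+:3][O-:5].CO[C@@H](C)[CH:6]=[O:8]>>CO[C@@H](C)[C@@H:6]1[O:5][N:3]=[C:9](C)[O:8]1`. At the transition state the reacting atoms form a ring of five atoms. The nitrile oxide brings C9, N3 and O5, and the aldehyde group brings C6 and O8. Two new bonds close that ring: C9-O8 forms, and O5-C6 forms. O8-C6 drops to a single bond. C9-N3 is drawn triple on the left and double on the right. The step drawn here, read from left to right, is a 1,3-dipolar cycloaddition of a nitrile oxide to a carbonyl group.

How high is the pass between these two ends? And what has to be known before that question means anything? Which kind of energy, counted from where, at which level, in which medium? To fix those terms, the level is ωB97M-V/def2-TZVP//B3LYP-D3(BJ)/def2-SVP in the gas phase and the energies are given in electronic energy, unless something else is named; a barrier is counted from the separated molecules. The climb to the saddle point comes out as a barrier in electronic energy above the separated molecules at ωB97M-V/def2-TZVP//B3LYP-D3(BJ)/def2-SVP in the gas phase that comes to 9.4 kcal/mol.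

Is that the only number that deserves the name? Bare electronic energy leaves out the vibrations. Zero-point energy is the vibrational energy that a molecule keeps even in its lowest vibrational state. With that term in place, the calculation has a barrier in electronic energy with zero-point energy above the separated molecules at ωB97M-V/def2-TZVP//B3LYP-D3(BJ)/def2-SVP in the gas phase that comes to 10.7 kcal/mol. Enthalpy is the next kind, with a barrier in enthalpy above the separated molecules at ωB97M-V/def2-TZVP//B3LYP-D3(BJ)/def2-SVP in the gas phase that comes to 10.0 kcal/mol. Free energy comes after it, and here the same saddle point carries a barrier in free energy (harmonic, 1 atm) above the separated molecules at ωB97M-V/def2-TZVP//B3LYP-D3(BJ)/def2-SVP in the gas phase that comes to 22.4 kcal/mol. What about the low modes? Their treatment brings a barrier in free energy (low modes after Grimme, 1 atm) above the separated molecules at ωB97M-V/def2-TZVP//B3LYP-D3(BJ)/def2-SVP in the gas phase that comes to 23.0 kcal/mol. And the standard state? For the harmonic treatment the calculation has a barrier in free energy (harmonic, 1 M) above the separated molecules at ωB97M-V/def2-TZVP//B3LYP-D3(BJ)/def2-SVP in the gas phase that comes to 20.5 kcal/mol. For the low modes after Grimme it has a barrier in free energy (low modes after Grimme, 1 M) above the separated molecules at ωB97M-V/def2-TZVP//B3LYP-D3(BJ)/def2-SVP in the gas phase that comes to 21.1 kcal/mol.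

A sceptic asks next what the barrier owes to the method, with the structures left alone. Keeping the structures of the saddle point and of the minima on both sides as B3LYP-D3(BJ)/def2-SVP gave them, the barrier in electronic energy above the separated molecules in the gas phase is 7.8 kcal/mol at B3LYP-D3(BJ)/def2-SVP, 11.1 kcal/mol at B3LYP/6-31G(d), 10.0 kcal/mol at B3LYP-D3(BJ)/def2-TZVP, 12.8 kcal/mol at M06-2X/def2-TZVP and 9.4 kcal/mol at ωB97M-V/def2-TZVP. What does each of these do against the level that made the geometries? Set against B3LYP-D3(BJ)/def2-SVP, B3LYP/6-31G(d)//B3LYP-D3(BJ)/def2-SVP raises the barrier, counted from the separated molecules, by 3.3 kcal/mol, both in electronic energy in the gas phase. The next comparison keeps the functional of the geometries: set against B3LYP-D3(BJ)/def2-SVP, B3LYP-D3(BJ)/def2-TZVP//B3LYP-D3(BJ)/def2-SVP raises the barrier, counted from the separated molecules, by 2.2 kcal/mol, both in electronic energy in the gas phase. A different functional is the last check: set against B3LYP-D3(BJ)/def2-SVP, M06-2X/def2-TZVP//B3LYP-D3(BJ)/def2-SVP raises the barrier, counted from the separated molecules, by 5.0 kcal/mol, both in electronic energy in the gas phase.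

One question remains on the barrier: what happens once a continuum surrounds the molecules? Going from the gas phase to a conductor-like polarizable continuum model of acetonitrile at B3LYP-D3(BJ)/def2-SVP, in electronic energy, raises the barrier, counted from the separated molecules, by 3.1 kcal/mol. With the second model of that solvent, going from the gas phase to the SMD (solvation model based on density) continuum model of acetonitrile at B3LYP-D3(BJ)/def2-SVP, in electronic energy, raises the barrier, counted from the separated molecules, by 2.7 kcal/mol. The other solvent has two models as well. Going from the gas phase to a conductor-like polarizable continuum model of toluene at B3LYP-D3(BJ)/def2-SVP, in electronic energy, raises the barrier, counted from the separated molecules, by 1.6 kcal/mol. In the second of them, going from the gas phase to the SMD (solvation model based on density) continuum model of toluene at B3LYP-D3(BJ)/def2-SVP, in electronic energy, raises the barrier, counted from the separated molecules, by 2.1 kcal/mol.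

Where does the step lead? The ring closure has a reaction energy in electronic energy between the minima at the two ends of the path at B3LYP-D3(BJ)/def2-SVP in the gas phase that comes to -28.5 kcal/mol. The step shows a reaction energy in electronic energy between the minima at the two ends of the path at ωB97M-V/def2-TZVP//B3LYP-D3(BJ)/def2-SVP in the gas phase that comes to -36.8 kcal/mol.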